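In `[H]/N=[CH:7]/[N:3](C)O[CH:8]=[CH2:2]>>[H]/N=[CH:7]/[CH2:2][CH:8]1O[N:3]1C`, what does it take to make C7-C2 and N3-C8 and to break N3-C7, and how high is the barrier of this step? The steps of one class all share one pattern of changing bonds between the same elements; in this step a carbon-carbon bond forms, a carbon-nitrogen bond forms, a carbon-nitrogen bond breaks and a carbon-carbon double bond becomes a single bond; the members are steps that start from one molecule, taken from two public data sets and computed anew. In the steps of one class the same bonds change and the same ones share an atom; the members have at most 10 non-hydrogen atoms.

The reactant is a single open-chain molecule. C7 carries one hydrogen, a double bond to a nitrogen that bears hydrogen, and a single bond to N3. N3 carries a methyl group and an oxygen. That oxygen carries a vinyl group: C8 is the end of the double bond attached to the oxygen, and C2 is the methylene end. Along the chain, N3 and C8 stand on either side of the oxygen, while C7 and C2 are four bonds apart. In the step, the carbon C7 with its nitrogen passes from N3 to C2: N3-C7 breaks, C7-C2 forms, N3-C8 forms, and C8-C2 drops to a single bond. At the saddle point, the reacting atoms C7, N3, C8 and C2 form a ring of four atoms. New in the product `[H]/N=[CH:7]/[CH2:2][CH:8]1O[N:3]1C` is a three-membered ring of N3, C8 and the oxygen, with the methyl group on N3. C8 bears one hydrogen and C2, and C2 is a methylene link between C8 and C7.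

The geometries come from B3LYP-D3(BJ)/def2-SVP; the barriers, electronic energies in the gas phase, count from the minimum at the reactant end of the path. 75.5 kcal/mol at M06-2X/def2-TZVP, 76.3 kcal/mol at ωB97M-V/def2-TZVP: this step's barrier moves by +0.8 kcal/mol between the two. The class's own record, 182 steps computed alike: a median move of -1.1 kcal/mol, eight of ten from -2.2 kcal/mol to -0.2 kcal/mol: this step lies over the upper end of that span. The barrier at ωB97M-V/def2-TZVP of a next step computed alike is estimated by its barrier at M06-2X/def2-TZVP with the class's median added, give or take 1.1 kcal/mol: it held in eight of ten or more of these steps. With nothing added this step's barriers at M06-2X/def2-TZVP and at ωB97M-V/def2-TZVP lie 0.8 kcal/mol apart; with the median added the sum reads 74.4 kcal/mol and misses by 1.9 kcal/mol: outside the allowance; for this one step adding the median widens the miss. This step is itself among the 182 steps counted.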